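What sits on the reacting atoms as drawn? The reaction is `[CH:3]#[N+:4][NH-:9].CC(C)(C)O[C:7](C)=[CH2:2]>>CC(C)(C)O[C@:7]1(C)[CH:3]=[N:4][NH:9][CH2:2]1`. C7 carries a methyl group and a tert-butoxy group, the latter bound through oxygen, while C2 is a methylene end. In the other partner, C3 and N9 each carry one hydrogen, and N4 stands between them with the positive formal charge. N9 has the negative formal charge.

The step drawn here, read from left to right, is a 1,3-dipolar cycloaddition of a nitrile imine to an alkene.

Two bonds form, C3-C7 and N9-C2, while C7-C2 drops to a single bond and C3-N4 drops from a triple to a double bond. The product is a five-membered ring.

What could be said before any calculation? The forecaster reasoned that two pi bonds would be traded for two sigma bonds, so the step should be strongly downhill. It expected the quaternary centre at C7 to shave a little from that. For the barrier, the forecaster reasoned that the alkene was electron rich, with C2 as its nucleophilic end. The natural pairing would be C2 with C3 and N9 with C7. The forecaster argued that the path drawn ran against the polarisation of both partners. It expected the quaternary centre to stand in the way of C3. Both factors should raise the barrier noticeably.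

So what has to be pinned down before a barrier means anything? First the convention: here the level is ωB97M-V/def2-TZVP//B3LYP-D3(BJ)/def2-SVP in the gas phase, energies are told in electronic energy and a barrier is measured from the separated molecules, save where something else is named. On that footing the calculation arrives at a 14.9 kcal/mol barrier at ωB97M-V/def2-TZVP//B3LYP-D3(BJ)/def2-SVP in the gas phase, in electronic energy, above the separated molecules. The blind forecast of 14.0 kcal/mol for the barrier in electronic energy above the separated molecules at ωB97M-V/def2-TZVP//B3LYP-D3(BJ)/def2-SVP in the gas phase lies 0.9 kcal/mol under the calculated value and counts as a hit.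

Is that the only honest figure for this saddle point? Zero-point energy is the first thing to ask about, and with it comes a 16.3 kcal/mol barrier at ωB97M-V/def2-TZVP//B3LYP-D3(BJ)/def2-SVP in the gas phase, in electronic energy with zero-point energy, above the separated molecules. Enthalpy brings a 15.5 kcal/mol barrier at ωB97M-V/def2-TZVP//B3LYP-D3(BJ)/def2-SVP in the gas phase, in enthalpy, above the separated molecules.

The free energy of activation is the free-energy difference between the saddle point and the starting molecules, the quantity that enters a rate. For this step the calculation reports a 28.6 kcal/mol barrier at ωB97M-V/def2-TZVP//B3LYP-D3(BJ)/def2-SVP in the gas phase, in free energy (harmonic, 1 atm), above the separated molecules.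

Does the treatment of the low modes matter? Here the figure is a 28.7 kcal/mol barrier at ωB97M-V/def2-TZVP//B3LYP-D3(BJ)/def2-SVP in the gas phase, in free energy (low modes after Grimme, 1 atm), above the separated molecules.

And the standard state? The harmonic treatment yields a 26.8 kcal/mol barrier at ωB97M-V/def2-TZVP//B3LYP-D3(BJ)/def2-SVP in the gas phase, in free energy (harmonic, 1 M), above the separated molecules. The low-mode treatment yields a 26.8 kcal/mol barrier at ωB97M-V/def2-TZVP//B3LYP-D3(BJ)/def2-SVP in the gas phase, in free energy (low modes after Grimme, 1 M), above the separated molecules.

Where does the step lead? The path ends with a -55.8 kcal/mol reaction energy at ωB97M-V/def2-TZVP//B3LYP-D3(BJ)/def2-SVP in the gas phase, in electronic energy, between the minima at the two ends of the path. Beside it stands a -49.1 kcal/mol reaction energy at B3LYP-D3(BJ)/def2-SVP in the gas phase, in electronic energy, between the minima at the two ends of the path. The final figure is a -60.3 kcal/mol reaction energy at ωB97M-V/def2-TZVP//B3LYP-D3(BJ)/def2-SVP in the gas phase, in electronic energy, between the separate, relaxed molecules of the two sides. The blind forecast of -50.0 kcal/mol for the reaction energy in electronic energy between the separate, relaxed molecules of the two sides at ωB97M-V/def2-TZVP//B3LYP-D3(BJ)/def2-SVP in the gas phase lies 10.3 kcal/mol over the calculated value.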